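What barrier, and what lengths of the two changing bonds at the transition state, belong to the step `c1(ccc2n(c([c:9]([O-:4])c2c1)C(Nc1n[nH]nn1)=O)-c1ccccc1)OC.C[CH2:1][Br:8]>>c1(ccccc1)-n1c2c([c:9]([O:4][CH2:1]C)c1C(Nc1n[nH]nn1)=O)cc(cc2)OC.[Br-:8]`?

The forecaster thought that O4 was no bare oxyanion. It reasoned that the charge spread into the indole ring and onto the amide carbonyl, and that the tetrazole ring pulled further density away. The amide hydrogen was thought to bind O4 in a contact that would be partly sacrificed as O4 reached toward C1. The forecaster concluded that O4 should be a weaker nucleophile than a simple aryloxide and that its intrinsic barrier should be higher.

For the barrier, the forecaster argued that ion-dipole attraction would help the two partners. It judged that the large substrate would gain less from the compact transition state. Joining two molecules into one was expected to add a free-energy cost. The methyl group on C1 was thought to add a small penalty. The forecaster concluded that these terms would give its figure for the barrier.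

For the geometry, the forecaster reasoned that a stabilised anion would be a poor donor and would give a somewhat late transition state. It expected C1-Br8 to be substantially stretched. It also expected O4-C1 to remain clearly longer than the final bond.

Now the structures as drawn. O4 bears the negative charge and is bonded to C9 of the indole ring. The neighbouring ring carbon carries the amide group, whose nitrogen is bonded to a tetrazole ring, and the ring nitrogen carries a phenyl group. C1 is the methylene carbon of the bromoethane and is bonded to Br8. Between the two sides, O4-C1 forms and C1-Br8 breaks.

The change drawn is an SN2 attack on an alkyl halide by an aryloxide.

The geometries and energies were produced by OrbMol v2, a neural network potential.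

Gas-phase free energy (298 K and 1 atm, low modes treated after Grimme) is meant, counted from the isolated molecules, where nothing else is named.

The step as drawn comes with a reaction energy of 6.2 kcal/mol, between the separate, relaxed molecules of the two sides. The climb to the transition state comes out as a barrier of 20.3 kcal/mol. The blind forecast of 20.0 kcal/mol for the barrier lay 0.3 kcal/mol too low. The path was traced from one initial conformer.

Next, the bonds themselves: GFN2-xTB supplied the Wiberg bond orders and the charges. The optimised saddle point has an O4-C1 bond order of 0.30 at the saddle point, a C1-Br8 bond order of 0.53 and a C9-O4 bond order of 1.30.

The bond that breaks comes with a C1-Br8 separation of 1.98 Å at the start of the path and a C1-Br8 distance of 2.45 Å at the saddle point. The guess of 2.40 Å for C1-Br8 lay 0.05 Å too short.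

The bond that forms shows O4-C1 of length 1.45 Å at the path's product end and an O4-C1 distance of 2.04 Å in the transition state. The guess of 1.95 Å for O4-C1 lay 0.09 Å too short. The potential imitates ωB97M-V with def2-TZVPD. The uphill reaction energy belongs to the gas phase, where nothing solvates the small halide ion; in a polar solvent such an alkylation as a rule runs downhill.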